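What could the forecaster see? It could see the two structures, the bonds that change, the level and the medium. It could see no energy, no length and no charge from the calculation. I begin where it began, with the drawing.

The step is `C/[N:4]=[CH:9]\C.C[N:1](C)[CH3:8]>>C[N:4]([CH:9](C)[N:1](C)C)[CH3:8]`.

Partner A is `C/[CH:9]=[N:4]\C`, which bears N4 and C9, and partner B is `C[N:1](C)[CH3:8]`, which bears N1 and C8. In partner B, N1 carries three methyl groups, and C8 is one of them. In partner A, N4 carries a methyl group and is double-bonded to C9. C9 carries a methyl group and a hydrogen. In the product, C9 carries both nitrogens, and C8 sits on N4. I list the changes. N1-C9 forms. C8-N4 forms. C8-N1 breaks. C9-N4 drops to a single bond. The reacting atoms N1, C8, N4 and C9 form a ring of four atoms at the transition state.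

Now the forecaster's reasoning, kept apart from the numbers. It reasoned that the methyl group would have to travel on a bent front-side route inside the ring. It judged that this transfer would be costly. It thought that C9 would be a poor target for N1. It reasoned that C8-N1 would be a strong bond to give up. The forecaster concluded that the barrier would carry all of these costs. It reasoned that one synchronous motion would put the transition state at the middle of the path. It expected C8-N1 to be stretched at that point. It expected N1-C9 to have a similar partial-bond length.

I leave the forecast there and turn to the optimised saddle point. The calculation has a single imaginary frequency of 603i cm-1. That settles that I am looking at a true saddle point. I take the bond that must break, and I read C8-N1 at 1.45 Å at the reactant end of the path, then C8-N1 at 2.00 Å at the transition state. The forecast of 2.05 Å for C8-N1 was 0.05 Å too long, which counts as a hit.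

What about the bond that N1 makes to C9? I read N1-C9 at 1.54 Å, then N1-C9 at 1.48 Å at the product end of the path. The blind forecast of 2.00 Å for N1-C9 at the transition state was 0.46 Å too long.

That leaves the bond from C8 to N4. I read C8-N4 at 2.23 Å, then C8-N4 at 1.45 Å at the product end of the path. I set the two bonds at C8 side by side: C8-N4 at the transition state, 2.23 Å, is longer than C8-N1, 2.00 Å.

Lengths are one measure, and bond orders are another. The charges are IAO charges and the bond orders are of Wiberg's kind, in the IAO basis, at B3LYP-D3(BJ)/def2-SVP. At the saddle point I find an N1-C9 bond order of 0.84 at the transition state, a C8-N4 bond order of 0.42 and a C8-N1 bond order of 0.49. For the link between C9 and N4 I find a C9-N4 bond order of 1.13.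

How far has each bond come? I go through them one at a time. N1-C9 has made 88% of its change in bond order. Next, C8-N4 has made 41% of its change in bond order. And C8-N1 has made 52% of its change in bond order. On average the three forming and breaking bonds stand at 60% of their change in bond order. The blind forecast that the transition state would be central does not hold: this is a late transition state.

As for the sequence, along the path N1-C9 changes before C8-N4, and along the path N1-C9 changes before C8-N1. With N1-C9 running ahead, the forecast of one synchronous motion does not hold.

I want to know what actually moves at the saddle point. Of the stretching of the three forming and breaking bonds in the imaginary mode, C8-N1 makes up 63%. For the bond to C9, of the stretching of the three forming and breaking bonds in the imaginary mode, N1-C9 makes up 10%.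

The charges give me a second view of the two nitrogens. On one I read N1 with a charge of -0.23 e at the reactant end of the path, then N1 with a charge of -0.09 e at the transition state. On the other I read N4 with a charge of -0.28 e at the reactant end of the path, then N4 with a charge of -0.48 e at the transition state.

Now I come to the cost. Unless something else is named, an energy here is an electronic energy at M06-2X/def2-TZVP on geometries from B3LYP-D3(BJ)/def2-SVP in the gas phase, and a barrier is counted from the complex of the two partners. What does it take to bend the partners into the shape of the saddle point? The electronic distortion energy of partner B at B3LYP-D3(BJ)/def2-SVP in the gas phase, 53.6 kcal/mol, is larger than that of partner A, 28.5 kcal/mol.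

The two ends of the path also need a number. The minima give a -10.7 kcal/mol reaction energy in electronic energy between the minima at the two ends of the path at M06-2X/def2-TZVP//B3LYP-D3(BJ)/def2-SVP in the gas phase.

Last comes the height of the climb itself. Keeping the structures of the saddle point and of the minima on both sides as B3LYP-D3(BJ)/def2-SVP gave them, the barrier in electronic energy above the complex of the two partners in the gas phase is 76.3 kcal/mol at B3LYP-D3(BJ)/def2-SVP, 78.7 kcal/mol at ωB97M-V/def2-TZVP and 79.6 kcal/mol at M06-2X/def2-TZVP. The blind forecast of 58.0 kcal/mol for the barrier in electronic energy above the complex of the two partners at M06-2X/def2-TZVP//B3LYP-D3(BJ)/def2-SVP in the gas phase was 21.6 kcal/mol too low.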